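How high is the barrier of the step `C1CC1[NH2+:9][BH3-:3].C/[N:5]=[CH:6]/C1CC1>>C1CC1[NH:9][BH2:3].C[NH:5][CH2:6]C1CC1`, and how does its value depend on the way it is counted?

On the left, a cyclopropyl group sits on N9, and N9 also carries H9 and B3. B3 carries H3, with a formal negative charge on B3 and a formal positive charge on N9. In the other reactant, a methyl group sits on N5 and a cyclopropyl group sits on C6, and a double bond joins N5 and C6. As drawn, from left to right, this step is a transfer of two hydrogens from an amine borane to an imine. As drawn, the H9-N9 and B3-H3 bonds break, the H9-N5 and H3-C6 bonds form, and C6-N5 drops to a single bond.

The forecaster pictured both hydrogens moving through one cyclic arrangement. It thought that the cyclopropyl group would make C6 slightly less electrophilic and stiffen the hydride transfer a little. It reasoned that the methyl group would leave N5 a reasonable proton acceptor. The forecaster concluded that neither substituent would bring strong polarization or conjugation. Such a step should have the barrier of an ordinary cyclic double transfer with moderate charge separation. The forecaster reasoned that adding two hydrogens to an imine would be distinctly exothermic. It thought that taking two hydrogens from the amine borane would be close to thermoneutral. The step should therefore run clearly downhill.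

What follows is electronic energy at ωB97M-V/def2-TZVP on geometries from B3LYP-D3(BJ)/def2-SVP in the gas phase, with each barrier counted from the separated molecules, wherever nothing else is named. The calculation assigns the step a barrier of 14.2 kcal/mol above the separated molecules, in electronic energy at ωB97M-V/def2-TZVP//B3LYP-D3(BJ)/def2-SVP in the gas phase. The blind forecast of 24.0 kcal/mol for the barrier in electronic energy above the separated molecules at ωB97M-V/def2-TZVP//B3LYP-D3(BJ)/def2-SVP in the gas phase lies 9.8 kcal/mol over the calculated value.

The first correction brings a barrier of 12.1 kcal/mol above the separated molecules, in electronic energy with zero-point energy at ωB97M-V/def2-TZVP//B3LYP-D3(BJ)/def2-SVP in the gas phase. The enthalpy of activation is the heat content of the saddle point minus that of the starting molecules, with vibrational and thermal energy included. Here that quantity appears as a barrier of 11.5 kcal/mol above the separated molecules, in enthalpy at ωB97M-V/def2-TZVP//B3LYP-D3(BJ)/def2-SVP in the gas phase. The next entry on the ladder is a barrier of 24.6 kcal/mol above the separated molecules, in free energy (harmonic, 1 atm) at ωB97M-V/def2-TZVP//B3LYP-D3(BJ)/def2-SVP in the gas phase. The treatment of the low modes yields a barrier of 25.2 kcal/mol above the separated molecules, in free energy (low modes after Grimme, 1 atm) at ωB97M-V/def2-TZVP//B3LYP-D3(BJ)/def2-SVP in the gas phase. The final choice is the standard state, which gives a barrier of 22.7 kcal/mol above the separated molecules, in free energy (harmonic, 1 M) at ωB97M-V/def2-TZVP//B3LYP-D3(BJ)/def2-SVP in the gas phase. Its counterpart is a barrier of 23.3 kcal/mol above the separated molecules, in free energy (low modes after Grimme, 1 M) at ωB97M-V/def2-TZVP//B3LYP-D3(BJ)/def2-SVP in the gas phase.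

From where else can the barrier be counted? The computed path shows a barrier of 24.3 kcal/mol above the complex of the two partners, in electronic energy at ωB97M-V/def2-TZVP//B3LYP-D3(BJ)/def2-SVP in the gas phase. That same zero carries a barrier of 22.7 kcal/mol above the complex of the two partners, in free energy (harmonic, 1 atm) at ωB97M-V/def2-TZVP//B3LYP-D3(BJ)/def2-SVP in the gas phase. Counted from the complex of the two partners the barrier in electronic energy at B3LYP-D3(BJ)/def2-SVP in the gas phase is 13.3 kcal/mol higher than counted from the separated molecules. One caution: in a basis of this size each partner borrows the other's basis functions once the two are close, which lowers the complex and the transition state by a few kcal/mol against the separated molecules (basis-set superposition).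

Where does the step lead? The path ends with a reaction energy of -18.0 kcal/mol between the minima at the two ends of the path, in electronic energy at ωB97M-V/def2-TZVP//B3LYP-D3(BJ)/def2-SVP in the gas phase. The same path also has a reaction energy of -16.1 kcal/mol between the minima at the two ends of the path, in electronic energy at B3LYP-D3(BJ)/def2-SVP in the gas phase. The two sides show a reaction energy of -23.9 kcal/mol between the separate, relaxed molecules of the two sides, in electronic energy at ωB97M-V/def2-TZVP//B3LYP-D3(BJ)/def2-SVP in the gas phase. The blind forecast of -14.0 kcal/mol for the reaction energy in electronic energy between the separate, relaxed molecules of the two sides at ωB97M-V/def2-TZVP//B3LYP-D3(BJ)/def2-SVP in the gas phase lies 9.9 kcal/mol over the calculated value.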